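In the step `C[N+:8](=[CH2:5])[CH-:10]/[CH:4]=[C:2](/c1cc(F)cc(F)c1)[CH3:3]>>C[N:8]([CH3:5])/[CH:10]=[CH:4]\[C:2](c1cc(F)cc(F)c1)=[CH2:3]`, the bond H3-C5 has to form and the bond H3-C3 has to break. The step drawn here, read from left to right, is a [1,6] shift of hydrogen from a methyl group, cis to the dipole on the far carbon of the vinyl group, to the methylene end of a vinyl azomethine ylide, giving an N-methyl-1-aminodiene. The reactant `[CH2:5]=[N+:8](C)[CH-:10]/[CH:4]=[C:2](\[CH3:3])c1cc(F)cc(F)c1` is an uncharged molecule that carries two opposite formal charges, the positive one on N8 and the negative one on C10. In it, C3 is a methyl carbon bearing H3 and two further hydrogen atoms, and C5 is a methylene carbon bearing two hydrogen atoms. The chain that links C3 to C5 runs through the four atoms C2, C4, C10 and N8. A methyl group sits on N8, and a phenyl ring with two fluorine atoms, both meta to the ring carbon bonded to C2, sits on C2. The product `[CH2:3]=[C:2](/[CH:4]=[CH:10]\[N:8](C)[CH3:5])c1cc(F)cc(F)c1` is an isomer of the reactant and carries no formal charge. With H3-C5 in place, C5 is a methyl carbon, N8 is an amine nitrogen with two methyl groups, and C3 is a terminal methylene carbon. Along the chain, C3-C2 rises to a double bond, C2-C4 drops to a single bond, C4-C10 rises to a double bond, and N8-C5 drops to a single bond. N8 and C2 stand cis across C4-C10 as drawn, and the amine nitrogen is attached to the diene at C10. Throughout this class one molecule becomes another; the two reaction energies told here are taken between the reactant and the product, each at its lowest located minimum, as the product side's energy less the reactant side's; energies, geometries and harmonic frequencies alike come from B3LYP-D3(BJ)/def2-SVP, gas phase; the free energies refer to 298.15 K and to ideal gases at 1 atm each; by the entropy term is meant minus the temperature times the step's change of entropy: plus where entropy falls, minus where it rises. A correction of +2.0 kcal/mol leads from this step's reaction energy of -17.5 kcal/mol in electronic energy to -15.5 kcal/mol in free energy. The entropy term alone comes to +1.5 kcal/mol: as many molecules leave as entered, and what changes is mostly vibration; beside the entropy term stands +0.5 kcal/mol of zero-point energy and thermal enthalpy. Leaving the class aside and counting all 17,607 computed steps in which one molecule becomes another, none larger than 26 non-hydrogen atoms, the corrections have +0.1 kcal/mol as their median, and four in five of them lie from -1.6 kcal/mol to +3.1 kcal/mol; so the rule by the count of molecules reads, for a step of no known class: its electronic reaction energy unchanged, with 3.0 kcal/mol as the margin. Counting this class alone, 127 steps give a median correction of +1.4 kcal/mol, four in five between +0.3 kcal/mol and +2.5 kcal/mol; this step lies inside that range. The class's rule gives a further step's reaction energy in free energy as its electronic reaction energy plus 1.4 kcal/mol, and its margin is 1.1 kcal/mol, the greatest distance from the median inside that range; at least four in five of the counted steps lie within it; both margins are on the correction between the two kinds of energy, neither on the level's own error; the class's margin, 1.1 kcal/mol, is more than half of its median correction's 1.4 kcal/mol: the class's rule tells the sign of the correction rather than its size. This step by the count of molecules: -17.5 kcal/mol unchanged, against -15.5 kcal/mol from the calculation, a gap of 2.0 kcal/mol, inside the count's margin of 3.0 kcal/mol. The class's rule on this step: -17.5 kcal/mol plus 1.4 kcal/mol gives -16.1 kcal/mol, which lies 0.6 kcal/mol from the computed -15.5 kcal/mol, inside the class's margin of 1.1 kcal/mol; of the two the class's rule lands nearer.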